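Which groups sit on or next to the reacting atoms? The step as drawn is `C/C(C(=O)N(C)C)=[C:6]1\[CH2:3][C:1](=O)[O:8]1>>CC(C(=O)N(C)C)=[C:6]=[O:8].O=[C:1]=[CH2:3]`. As drawn, from left to right, this step is a [2+2] cycloreversion of a 4-alkylidene beta-lactone to two ketenes.

The reactant `C/C(C(=O)N(C)C)=[C:6]1\[CH2:3][C:1](=O)[O:8]1` has a ring of four atoms: C1, C3, C6 and O8. C1 is the carbonyl carbon of the lactone, bonded to its exocyclic oxygen, to the ring oxygen O8 and to C3. C3 is a methylene carbon joined to C1 and C6. C6 bears O8 and C3, and an exocyclic double bond joins it to a carbon that holds a methyl group and the dimethylamide group.

Which bonds of the ring break? Two do: C3-C6 breaks, and C1-O8 breaks.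

What do the remaining ring bonds become? C3-C1 rises to a double bond, and O8-C6 rises to a double bond.

Where does each atom end up? C1 and C3 end up in `[CH2:3]=[C:1]=O`, the unsubstituted ketene, with C3 as its methylene end. C6 and O8 end up in `CC(=[C:6]=[O:8])C(=O)N(C)C`, a ketene with C6 doubly bonded to O8; the methyl and dimethylamide groups stand on its terminal carbon.

No structure was relaxed in a solvent model: each such model acts on the gas-phase geometries as they are; every barrier is taken from the reactant at its lowest located minimum; all barriers rest on electronic energies from B3LYP-D3(BJ)/def2-SVP. This step has a barrier of 47.5 kcal/mol in the gas phase and one of 44.5 kcal/mol in a conductor-like polarizable continuum model of toluene, and the shift is -3.0 kcal/mol. Across the 55 steps counted in this class, the shifts centre on a median of -2.5 kcal/mol, with eight of ten inside -3.6 kcal/mol to -1.5 kcal/mol; this step, itself counted, lies within that span. With a further step of the class in view, the estimate of the barrier in the conductor-like model of toluene is the value in the gas phase less 2.5 kcal/mol; the margin on that is 1.1 kcal/mol, the span's greatest distance from the median; the margin tells how well the one medium's barrier can stand in for the other's, nothing on the continuum model's accuracy. On the present step 47.5 kcal/mol less 2.5 kcal/mol comes out at 45.0 kcal/mol; computed in the conductor-like model of toluene, the barrier is 44.5 kcal/mol; the two lie 0.5 kcal/mol apart, inside the margin; with nothing taken off the gap would be 3.0 kcal/mol.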